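`[CH2:1]=[NH+:8][CH2-:7].CCC[CH:9]=[CH2:2]>>CCC[C@H:9]1[CH2:7][NH:8][CH2:1][CH2:2]1`

`[CH2:1]=[NH+:8][CH2-:7].COC(=O)O[CH:9]=[CH2:2]>>COC(=O)O[C@H:9]1[CH2:7][NH:8][CH2:1][CH2:2]1`

The pair shown is made of two reactions of a single class: from left to right as drawn, a 1,3-dipolar cycloaddition of an azomethine ylide to an alkene each time.

Both reactions have the same azomethine ylide on the left-hand side, an open chain of three heavy atoms: C1 is double-bonded to N8, which carries one hydrogen and a formal positive charge, and N8 is single-bonded to C7, which carries a formal negative charge. Beside it stands an alkene with a double bond between C2, a methylene carbon, and C9, which carries one hydrogen and the group that varies. The right-hand side of each reaction is one neutral molecule, a saturated five-membered ring that runs N8, C1, C2, C9, C7 and back to N8. Two bonds stand there that the left-hand side lacks: C1-C2 forms and C7-C9 forms. C1-N8 drops to a single bond, C2-C9 drops to a single bond, and the formal charges on N8 and C7 are gone. The one group that is changed stands on C9, an atom whose bonds change, on both sides of each reaction. In the propyl member, C9 is bonded to a chain of three carbons. In the methoxycarbonyloxy member, C9 is bonded to an oxygen, and that oxygen to a carbonyl carbon bearing a methoxy group.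

Lower means more negative or less positive, and a lower member is named only where the two differ by more than 1.0 kcal/mol; the level B3LYP-D3(BJ)/def2-SVP and electronic energy are common to the four reaction energies; for both members the reaction energy is taken between the separate, relaxed molecules of the two sides, right-hand side less left-hand side; the structures of reactants and products were optimised once, in the gas phase, and both media use them. Taken in the gas phase, the reaction energy is -65.7 kcal/mol in the propyl member's case and -68.2 kcal/mol in the methoxycarbonyloxy member's: the methoxycarbonyloxy member is lower in reaction energy by 2.5 kcal/mol. In a conductor-like polarizable continuum model of toluene, -64.4 kcal/mol is computed as the reaction energy of the propyl member, -66.7 kcal/mol as that of the methoxycarbonyloxy member: the methoxycarbonyloxy member is lower in reaction energy by 2.3 kcal/mol. On paper, the methoxycarbonyloxy member's reaction forwards and the propyl member's backwards add up to an exchange, whose energy is the methoxycarbonyloxy member's reaction energy less the propyl member's. From the gas phase to the conductor-like model of toluene, +1.3 kcal/mol is the shift of the propyl member's reaction energy and +1.5 kcal/mol that of the methoxycarbonyloxy member's: the difference goes from -2.5 kcal/mol to -2.3 kcal/mol, a change of 0.2 kcal/mol. For 381 pairs from 354 reactions of the class, a pair's difference changes by a median of 0.3 kcal/mol, against 2.3 kcal/mol for a reaction energy alone, both as sizes; in eight pairs out of ten the change is 0.5 kcal/mol or less; a lower member is named in the gas phase in 298 pairs; in the conductor-like model of toluene that member stays lower in 288, gives way in none, and the call is too close in 10; that count includes this pair. If a further pair from the class is to be judged, the difference in the gas phase is kept as the estimate in the conductor-like model of toluene, with 0.5 kcal/mol either way covering eight cases out of ten; the lower member stays the lower in 288 of 298 pairs that can be ranked; for a single reaction energy the median shift is 2.3 kcal/mol, two times the difference's 0.3 kcal/mol or more; agreement between the two settings is counted; the accuracy of the continuum model is a separate matter. For this pair the rule is off by 0.2 kcal/mol, a miss within the 0.5 kcal/mol that covers eight pairs in ten; the methoxycarbonyloxy member stays the lower member, in the gas phase and in the conductor-like model of toluene.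

How often such an estimate holds was counted on some computed cases of the class; for further cases it may hold less often.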